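Two phenyl rings flank the reacting atoms in the reaction `c1ccc(/[N:6]=[CH:8]/[O:2][c:4]2ccccc2)cc1>>c1ccc([N:6]([CH:8]=[O:2])[c:4]2ccccc2)cc1`. On the left stands an imidate, `[CH:8](=[N:6]\c1ccccc1)/[O:2][c:4]1ccccc1`: N6 bears one phenyl group, and C4 is a ring carbon of the other phenyl group, the one bound through O2. Between N6 and O2 lies C8, which bears a single hydrogen and no carbon substituent. The reacting atoms thus form a chain that runs C4, O2, C8, N6, with a double bond between C8 and N6 and single bonds along the rest of it. Neither phenyl ring carries a further substituent. On the right stands `[O:2]=[CH:8][N:6](c1ccccc1)[c:4]1ccccc1`, a formamide: N6 bears both phenyl groups as well as C8, and C8 holds its hydrogen and a double bond to O2. The step drawn here, read from left to right, is a Chapman rearrangement.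

The phenyl ring that holds C4 passes from O2 to N6, while the second phenyl group keeps its bond to N6 in both structures. One bond forms, C4-N6, and one breaks, C4-O2. C4 remains a ring carbon at both ends of the step and exchanges an oxygen neighbour for a nitrogen neighbour. The other two bonds change in order: O2-C8 rises to a double bond, and C8-N6 drops to a single bond. Seen from C8, the reactant holds N6 by a double bond and O2 by a single bond, and the product holds O2 by a double bond and N6 by a single bond. O2 ends as a carbonyl oxygen with C8 as its one neighbour, and N6 ends as an amide nitrogen with three carbon neighbours: C4, C8 and the ring carbon of the phenyl group that it bears in the reactant. Reactant and product are isomers, and the step involves one molecule. The hydrogen stays on C8, and each phenyl ring stays intact.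

A bond's progress is the share made of its change in Wiberg bond order from end to end of the path; the energies, electronic, in the gas phase, at B3LYP-D3(BJ)/def2-SVP, count from the minimum at the reactant end of the path. This step's barrier is 44.4 kcal/mol and its reaction energy -18.0 kcal/mol. At the saddle point C4-N6 measures 1.92 Å (bond order 0.46) and C4-O2 measures 1.81 Å (bond order 0.50). There the two forming and breaking bonds have come 47% of their way on the mean; in its class, 111 steps computed alike, the median is 46% and eight of ten lie between 45% and 47%: this step lies at the upper edge of that span, within a point of its end. Halved at the median of their reaction energies, -18.7 kcal/mol, these steps show a median of 46% at the saddle points of the more downhill half and of 46% in the other half: within a point of each other: in this class the two halves do not part; this step is of the less downhill half. Its class beside two others computed alike, in the order of their median reaction energies; each gives that median and the median of how far the bonds have come at the saddle points: 524 steps of the kind a 1,3-dipolar cycloaddition of a sulfine (a thiocarbonyl oxide) to an alkyne: -57.1 kcal/mol, 30%; this step's own class, 111 steps: -18.7 kcal/mol, 46%; 383 steps of the kind an azide-tetrazole ring closure: +0.9 kcal/mol, 36%. In this step's class the bonds have come within one point of the class's median in eight of ten or more of the steps: so much to allow for on a next step of the class. At the more reliable ωB97M-V/def2-TZVP the median reaction energy for the 1,3-dipolar cycloaddition of a sulfine to an alkyne would be about -49 kcal/mol in place of -57.1 kcal/mol. At ωB97M-V/def2-TZVP the median reaction energy for the azide-tetrazole ring closure would be about -5 kcal/mol in place of +0.9 kcal/mol, so over half of the steps counted for it are downhill, not uphill.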